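I start with the drawing: `CC[c:5]1o[cH:8][cH:4][cH:7]1.c1cc(C[CH:2]=[O:3])co1>>CC[C@@:5]12O[C@@H:8]([CH:4]=[CH:7]1)[O:3][C@H:2]2Cc1ccoc1`. C5 carries the ethyl group and stands next to the ring oxygen. C8 stands on the other side of that oxygen and carries a hydrogen. C7 and C4 lie between C5 and C8, each with one hydrogen. On the other molecule, C2 is the aldehyde carbon. It holds O3, a hydrogen and a methylene group, and that methylene leads to another five-membered ring with an oxygen in it. That ring is drawn alike on both sides.

Now the bonds. C5-C2 forms. C8-O3 forms. These two new bonds tie the molecules together. C2-O3 drops to a single bond. C5-C7 and C4-C8 each drop to a single bond, and C7-C4 rises to a double bond. The ring oxygen now bridges C5 and C8. I have the step.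

As drawn, from left to right, this step is a hetero-Diels-Alder reaction of a diene with a heterodienophile.

The saddle point is endo, and its reacting atoms form a ring of six atoms. The saddle point and the minima on both sides were optimised at B3LYP-D3(BJ)/def2-SVP. Here the level is B3LYP-D3(BJ)/def2-SVP in the gas phase, energies are told in electronic energy and a barrier is measured from the separated molecules, save where something else is named.

Two questions are open. What does each of the other levels, as a single point on those geometries, do to the barrier? How high is the barrier at each level?

I take the shifts in turn. A change of basis set comes up for the barrier now. Going from B3LYP-D3(BJ)/def2-SVP to B3LYP-D3(BJ)/6-31G(d)//B3LYP-D3(BJ)/def2-SVP, in electronic energy in the gas phase, lowers the barrier, counted from the separated molecules, by 1.1 kcal/mol.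

I keep that basis set and change the functional. Going from B3LYP-D3(BJ)/def2-SVP to M06-2X/6-31G(d)//B3LYP-D3(BJ)/def2-SVP, in electronic energy in the gas phase, moves the barrier, counted from the separated molecules, by 0.9 kcal/mol: the two values count as about the same.

That settles the shifts. Now the heights themselves, level by level. On the geometries optimised at B3LYP-D3(BJ)/def2-SVP, the saddle point's and those of the minima on both sides, the barrier in electronic energy above the separated molecules in the gas phase comes to 22.5 kcal/mol at B3LYP-D3(BJ)/def2-SVP, 21.4 kcal/mol at B3LYP-D3(BJ)/6-31G(d) and 21.6 kcal/mol at M06-2X/6-31G(d).

One question remains. How do the separate molecules of the two sides stand against each other? I begin with a reaction energy of 3.8 kcal/mol in electronic energy between the separate, relaxed molecules of the two sides at B3LYP-D3(BJ)/def2-SVP in the gas phase. Next comes a reaction energy of 2.0 kcal/mol in electronic energy between the separate, relaxed molecules of the two sides at B3LYP-D3(BJ)/6-31G(d)//B3LYP-D3(BJ)/def2-SVP in the gas phase. The third entry is a reaction energy of -3.5 kcal/mol in electronic energy between the separate, relaxed molecules of the two sides at M06-2X/6-31G(d)//B3LYP-D3(BJ)/def2-SVP in the gas phase.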